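The 2-methoxyphenyl member: `[F:7][C:2][F:9].COc1ccccc1C(C)(C)[C:5]#[CH:1]>>COc1ccccc1C(C)(C)[C:5]1=[CH:1][C:2]1([F:7])[F:9]`. The 4-chlorophenyl member: `[F:7][C:2][F:9].CC(C)(c1ccc(Cl)cc1)[C:5]#[CH:1]>>CC(C)(c1ccc(Cl)cc1)[C:5]1=[CH:1][C:2]1([F:7])[F:9]`. As drawn, from left to right, either reaction is an addition of a singlet carbene to an alkyne (a cyclopropene forms).

The single change between the two structures lies in the aryl ring: the 2-methoxyphenyl member has a methoxy group on the ring carbon neighbouring the point of attachment, and the 4-chlorophenyl member has a chlorine atom on the ring carbon opposite that point. One reactant in both members is difluorocarbene, whose carbon C2 bears F7 and F9. The other reactant is a terminal alkyne: C1 carries a hydrogen, and C5, joined to C1 by a triple bond, carries a quaternary carbon with two methyl groups. The aryl ring is attached to that quaternary carbon. The changed group therefore stands further off from the reacting atoms: C5 is bonded to the quaternary carbon, that carbon to the ring, and the ring to the methoxy group or the chlorine atom. In both members two bonds form, C2-C1 and C2-C5, and no bond breaks as drawn. C1-C5 is drawn as a triple bond in the alkyne and as a double bond in the product, and F7 and F9 stay on C2. Each product is a cyclopropene, with a three-membered ring that bears two fluorine atoms on its saturated carbon. The ring consists of C1, C2 and C5, with the hydrogen on C1 and the quaternary carbon on C5.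

Which barrier is the lower is said only for gaps over 1.0 kcal/mol; the zero of both barriers is the separated molecules; one set of geometries, from the gas phase, serves both media; electronic energy and the level B3LYP-D3(BJ)/def2-SVP apply to every barrier here. The 2-methoxyphenyl member's barrier stands at 4.0 kcal/mol and the 4-chlorophenyl member's at 5.7 kcal/mol in the gas phase; the 2-methoxyphenyl member's is the lower by 1.7 kcal/mol. In a conductor-like polarizable continuum model of toluene one finds a barrier of 4.4 kcal/mol for the 2-methoxyphenyl member and of 6.4 kcal/mol for the 4-chlorophenyl member; the 2-methoxyphenyl member's is the lower by 2.0 kcal/mol. The barriers move by +0.4 kcal/mol for the 2-methoxyphenyl member and by +0.7 kcal/mol for the 4-chlorophenyl member between the gas phase and the conductor-like model of toluene; taken as the 4-chlorophenyl member's barrier less the 2-methoxyphenyl member's, the gap is +1.7 kcal/mol in the gas phase and +2.0 kcal/mol in the conductor-like model of toluene, a move of 0.3 kcal/mol. For the 79 pairs counted in this class, which 36 reactions make up, the median size of a barrier's move is 0.7 kcal/mol, that of a gap's move 0.1 kcal/mol; 0.2 kcal/mol or less is the move of eight gaps in ten; among the 33 pairs with a called gap in the gas phase the order is the same in the conductor-like model of toluene for 32, the other way round for none and too close to call for 1; this pair is among those counted. If a further pair of this class is in question, the gap in the gas phase stands for the gap in the conductor-like model of toluene, give or take 0.2 kcal/mol in eight cases of ten; a barrier by itself moves by 0.7 kcal/mol in the median, at least twice as far as a gap (0.1 kcal/mol); how true the continuum model is lies outside these numbers. This pair's own move of the gap, 0.3 kcal/mol, lies beyond the 0.2 kcal/mol that covers eight cases of ten; the order of the two holds, with the 2-methoxyphenyl member the lower in the gas phase as in the conductor-like model of toluene.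

How often such an estimate holds was counted on some computed cases of the class; for further cases it may hold less often.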